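`N#CC[N:3]=[N+:1]=[N-:6].CC(=O)[C:5]1=[CH:4]C(=O)C=CC1=O`

Take the drawing in front of you and find the ring of five atoms in which the bonds change: N3, N1 and N6 from the azide, C4 and C5 from the alkene. Here is the whole step as drawn, with labels on the reacting atoms: `N#CC[N:3]=[N+:1]=[N-:6].CC(=O)[C:5]1=[CH:4]C(=O)C=CC1=O>>CC(=O)[C@@:5]12C(=O)C=CC(=O)[C@@H:4]1[N:3](CC#N)[N:1]=[N:6]2`

As drawn, from left to right, this step is a 1,3-dipolar cycloaddition of an azide to an alkene.

Now read the left side with me, atom by atom. The azide `N#CC[N:3]=[N+:1]=[N-:6]` is a chain of three nitrogens, N3, N1 and N6, with N1 in the middle. N3 carries a methylene group, and that methylene carries the cyano group. N6 is the open end of the chain. The other molecule, `CC(=O)[C:5]1=[CH:4]C(=O)C=CC1=O`, is a six-membered ring with two ring carbonyl groups. Its double bond is C4-C5: C4 bears a hydrogen, and C5 bears the acetyl group.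

Now the right side. Two bonds form, N3-C4 and N6-C5. You can check this on the drawing: the nitrogen with the methylene group goes to the carbon with the hydrogen, and the open end of the chain goes to the carbon with the acetyl group. C4-C5 drops to a single bond. N3-N1 drops to a single bond as well. C5 now holds four bonds to carbon and nitrogen, and C4 keeps its hydrogen.

Two conventions come in here. Note that what follows is electronic energy at B3LYP-D3(BJ)/def2-SVP in the gas phase, with each barrier counted from the complex of the two partners, wherever nothing else is named. Note too that the bond orders are of Wiberg's kind, in the IAO basis.

With that, you can follow the path from the reactant end. The path has a single stage.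

Where on the path does the transition state lie? The transition state comes at 44% of the stretch of the path in which the bonds change.

How far have the bond changes come at that point? Judged by how far the bond changes have come at the transition state, 36% on average (under 40% early, over 60% late), the transition state is early; the per cent of the stretch says where it lies on the way, which is another measure.

And how high is it? The climb comes to a barrier of 13.7 kcal/mol at B3LYP-D3(BJ)/def2-SVP in the gas phase, in electronic energy, above the complex of the two partners. Right beside it stands a barrier of 16.8 kcal/mol at ωB97M-V/def2-TZVP//B3LYP-D3(BJ)/def2-SVP in the gas phase, in electronic energy, above the complex of the two partners.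

Now put your finger on the two new bonds, N3-C4 and N6-C5, and read their lengths and bond orders. Once 50% of the stretch of the path in which the bonds change lies behind, the electronic energy at B3LYP-D3(BJ)/def2-SVP in the gas phase has come to 13.2 kcal/mol above the complex of the two partners; N3-C4 measures 1.92 Å (bond order 0.50), N6-C5 measures 2.19 Å (0.36).

Stay with N3-C4 and N6-C5, and look at the same two bonds once more. Once 97% of that stretch lies behind, the energy has come to -9.1 kcal/mol; N3-C4 measures 1.50 Å (bond order 0.91), N6-C5 measures 1.63 Å (0.85).

Mind you, at 97% of that stretch the path is not yet at its end: the energy there lies 4.9 kcal/mol above the minimum at the product end of the path. For the whole step you get a reaction energy of -14.0 kcal/mol at B3LYP-D3(BJ)/def2-SVP in the gas phase, in electronic energy, between the minima at the two ends of the path.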